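What can I read from the structures of this step, atom by atom, before any numbers come in?

Start with the groups at the atoms that react. In the six-membered ring of `COC(=O)[c:5]1[n:4][n:2][cH:9][n:8][n:3]1`, built from four nitrogens and two carbons, C5 carries the methyl ester group and C9, opposite it across the ring, carries a hydrogen. The other molecule on the left, `Br[C:10]#[CH:11]`, has bromine on C10 and a hydrogen on C11. The right side holds one molecule, `COC(=O)[C@@:5]12[N:4]=[N:2][C@@H:9]([N:8]=[N:3]1)[CH:11]=[C:10]2Br`.

The step drawn here, read from left to right, is a Diels-Alder reaction of an azine with an alkyne.

Two bonds are new on the product side. C5-C10 forms, joining the ring carbon with the ester group to the alkyne carbon with the bromine. C9-C11 forms, joining the two carbons that carry hydrogen. No pair of atoms bonded on the left comes apart on the right. C10-C11 drops from a triple to a double bond. In the old ring, C5-N3, C5-N4, N8-C9 and N2-C9 drop to single bonds, while N3-N8 and N4-N2 rise to double bonds. C5 and C9 are now bridgeheads, linked by three two-atom bridges: N4-N2, N3-N8 and C10-C11.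

The geometries, the harmonic frequencies and the energies all come from one level, B3LYP-D3(BJ)/def2-SVP in the gas phase; the class is one in which two molecules become one; the two reaction energies told here are taken between the separate, relaxed molecules of the two sides, as the product side's energy less the reactant side's. The electronic reaction energy of this step, -45.8 kcal/mol, becomes -43.0 kcal/mol with zero-point energy: the correction amounts to +2.8 kcal/mol. Zero-point energy is what vibrations hold even at absolute zero, and the correction is its change from the reactant side to the product side; one molecule made from two has more vibrations than the two had together. Whatever the class, over 30,156 computed steps in which two molecules become one, the largest with 28 non-hydrogen atoms, +4.5 kcal/mol is the median correction, and from +3.4 kcal/mol to +5.6 kcal/mol lie four in five; for a step whose class is not counted, that gives the rule by the count of molecules: electronic reaction energy plus 4.5 kcal/mol, margin 1.1 kcal/mol. That count is mostly of cycloadditions, though, and a whole class of any kind can lie outside its margin. Counting this class alone, 182 steps give a median correction of +3.5 kcal/mol, four in five between +3.0 kcal/mol and +3.9 kcal/mol; this step's own correction lies under that range. With the class known, add 3.5 kcal/mol to a further step's electronic reaction energy to get the one with zero-point energy, with a margin of 0.5 kcal/mol, and at least four in five of the counted corrections lie that near the median; the two margins come from how far the corrections scatter; the error of the level itself is in neither. On this step, by the count of molecules alone, -45.8 kcal/mol plus 4.5 kcal/mol gives -41.3 kcal/mol, which lies 1.7 kcal/mol from the computed -43.0 kcal/mol: outside the count's margin of 1.1 kcal/mol. The class's rule, worked likewise: -45.8 kcal/mol plus 3.5 kcal/mol gives -42.3 kcal/mol, and that lies 0.7 kcal/mol from the computed -43.0 kcal/mol, outside the class's margin of 0.5 kcal/mol; of the two the class's rule lands nearer.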